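Every bond stays in place across this step, and the start and the end share a single drawing: `Cc1nc2cc(-c3ccccc3)n[c:3]-2[c:5]([N:6]2[C@@H:1]([CH3:7])[CH2:9][CH2:8][CH2:4][CH2:2]2)[nH]1`. The moving part is the saturated ring C2-C4-C8-C9-C1-N6, which holds N6 as its only nitrogen and shuts through the bond between N6 and C2. The motion is a piperidine ring leaving its chair. Groups sit on that ring at neighbouring atoms. C1 is a stereocentre and carries the methyl group C7. N6 carries C5, a carbon of a fused aromatic pair of rings; C5 has the ring-fusion atom C3 on one side and a ring nitrogen bearing hydrogen on the other. The aromatic pair also carries a second methyl group and a phenyl group, both far from the moving part, while C2, C4, C8 and C9 carry hydrogens alone. We ran OrbMol v2, a neural network potential. The drawing leaves several questions open. Which way do C7 and C5 point from the ring at the start? What shape does the ring reach at the end of the step? Does N6 keep its geometry along the way? How deep is the pucker at the top of the path? Does the aromatic unit stay still about C5-N6? How high is the barrier? The points along the path answer in turn. In the chair, C7 on C1 is equatorial and C5 on N6 is equatorial. The ring starts as a chair and ends as a twist-boat. The total of the bond angles around N6 goes from about 340° in the chair to 355° at the saddle point and to about 355° in the twist-boat. At the saddle point the total pucker of the ring comes to 0.53 Å; it is 0.58 Å in the chair and 0.72 Å in the twist-boat. A turn about C5-N6 comes with the motion. The twist about C5-N6 (zero when flat) is about 35° at the saddle point. The energies come from the same path. All is gas phase and electronic energy, with the first minimum as the zero. The path crosses a saddle point 4.7 kcal/mol above the start. Only one starting conformer was followed. Counted from the start, the final form is 2.8 kcal/mol higher. The final form lies behind 1.9 kcal/mol for the reverse step. This is the first leg of a ring inversion; the way on to the other chair was not computed. The geometries and energies given here all come from that single calculation. The potential mimics ωB97M-V/def2-TZVPD.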